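`N=[C:5]=[CH2:7].O=[CH2:3]`

Two bonds have to be made, C5-H3 and C7-C3, and one bond, C3-H3, has to be broken. The reactants are `N=[C:5]=[CH2:7]` and `O=[CH2:3]`. In the former, C5 is the central carbon, doubly bonded to nitrogen on one side and to the methylene carbon C7 on the other. In the latter, C3 is the carbonyl carbon and H3 is one of the hydrogens it carries. The product `[H]/N=[CH:5]/[CH2:7][CH:3]=O` keeps the carbonyl group on C3 and the double bond from C5 to nitrogen. In it C7 is a methylene group between C5 and C3, and C7-C5 drops to a single bond. H3 leaves C3 and ends on C5, while C3 becomes attached to C7. The four atoms C3, H3, C5 and C7 are the ones that take part, and at the saddle point the reacting atoms form a ring of four atoms.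

How high is the barrier of this step, and how does the number depend on the level at which the energy is evaluated? The convention comes next: the level is B3LYP-D3(BJ)/def2-SVP in the gas phase and the energies are given in electronic energy, unless something else is named; a barrier is counted from the separated molecules. The saddle point and the minima on both sides were optimised at the level just named, and each further level is a single point on those structures. For the geometry's own level the calculation gives a barrier in electronic energy above the separated molecules at B3LYP-D3(BJ)/def2-SVP in the gas phase that comes to 41.6 kcal/mol. What does the same functional give when the dispersion term is left out? The answer is a barrier in electronic energy above the separated molecules at B3LYP/def2-SVP//B3LYP-D3(BJ)/def2-SVP in the gas phase that comes to 44.6 kcal/mol. As for the term itself, at B3LYP-D3(BJ)/def2-SVP, in electronic energy, the D3(BJ) dispersion term lowers the barrier, counted from the separated molecules, by 3.0 kcal/mol. The remaining level has another functional and another basis set, and it yields a barrier in electronic energy above the separated molecules at M06-2X/def2-TZVP//B3LYP-D3(BJ)/def2-SVP in the gas phase that comes to 46.8 kcal/mol. Set against the geometry's own level, in electronic energy in the gas phase, the change from B3LYP-D3(BJ)/def2-SVP to M06-2X/def2-TZVP//B3LYP-D3(BJ)/def2-SVP raises the barrier, counted from the separated molecules, by 5.2 kcal/mol.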